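Start with what is drawn: `C[Si](C)(C)O[C:8](=[CH2:6])[O:2][CH2:3]/[CH:1]=[CH:5]/C#N>>C[Si](C)(C)O[C:8]([CH2:6][C@@H:5](C#N)[CH:1]=[CH2:3])=[O:2]`. This is a Claisen-type rearrangement of a silyl ketene acetal, and every group that matters to a synthetic chemist can be read straight off the line. C8 carries the trimethylsilyloxy group, holds the methylene end C6 by a double bond, and is tied through O2 to the allyl chain. C3 is a plain methylene next to O2. C1 is the middle carbon of that chain, and C5 at its other end bears the cyano group and one hydrogen. The C1-C5 double bond is drawn trans, and the starting material `C=C(OC/C=C/C#N)O[Si](C)(C)C` has no ring anywhere.

The bookkeeping is short. C6-C5 forms and O2-C3 breaks. In the same step C8-O2 rises to a double bond, C3-C1 rises to a double bond, C6-C8 drops to a single bond and C1-C5 drops to a single bond. The oxygen O2 ends up as the carbonyl oxygen of a trimethylsilyl ester, C3 ends up as the methylene end of a new vinyl group, and C5 becomes a stereocentre carrying the cyano group, the vinyl group, C6 and a hydrogen.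

The chair path is drawn leading to `[CH2:3]=[CH:1][C@H:5](C#N)[CH2:6][C:8](=[O:2])O[Si](C)(C)C` and the boat path to `[CH2:3]=[CH:1][C@@H:5](C#N)[CH2:6][C:8](=[O:2])O[Si](C)(C)C`, two structures that differ in nothing but the handedness at C5. These are mirror images, and the hand drawn is arbitrary: the starting material is achiral, so each path gives both. Both paths make and break the same bonds, and they go by the shape of their transition state. At that point the reacting atoms C5, C1, C3, O2, C8 and C6 form a ring of six atoms. On the chair path these six lie roughly as in the chair form of cyclohexane, and on the boat path roughly as in its boat form.

The forecaster expected that the chair path would have the lower barrier. The forecaster reasoned that a chair would keep the two fragments staggered and would avoid eclipsing. It reasoned that the trans double bond would put the cyano group in a pseudoequatorial site in the chair. It pictured the same group leaning toward the ketene acetal part in the boat, with the two fragments stacked eclipsed. The forecaster argued that the small, linear cyano group would not reverse the usual ordering. It judged that no ring or other constraint would force the boat. The forecaster expected that the gap would be the usual one for an open-chain case of this kind, and it reasoned that the flexible silyloxy group could temper that gap somewhat.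

Unless something else is named, barriers are counted from the reactant at its lowest located minimum and given in electronic energy, in the gas phase, at ωB97M-V/def2-TZVP//B3LYP-D3(BJ)/def2-SVP. On the two barriers, the blind forecast that the chair path would have the lower barrier holds: the barrier in electronic energy above the reactant at its lowest located minimum at ωB97M-V/def2-TZVP//B3LYP-D3(BJ)/def2-SVP in the gas phase on the chair path, 26.7 kcal/mol, is lower than that on the boat path, 29.5 kcal/mol. The blind forecast of 3.0 kcal/mol for the gap by which the chair path would lie below the other, both barriers taken in electronic energy above the reactant at its lowest located minimum at ωB97M-V/def2-TZVP//B3LYP-D3(BJ)/def2-SVP in the gas phase, came out 0.2 kcal/mol too large, which counts as a hit.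

With the two shapes set head to head, the barrier in electronic energy above the reactant at its lowest located minimum at ωB97M-V/def2-TZVP//B3LYP-D3(BJ)/def2-SVP in the gas phase of the chair path lies 2.8 kcal/mol below that of the boat path. The chair path is favoured over the boat path, of the paths computed. The products at the ends of the two paths come next: the reaction energy in electronic energy between the reactant and the product, each at its lowest located minimum at ωB97M-V/def2-TZVP//B3LYP-D3(BJ)/def2-SVP in the gas phase on the boat path, -31.6 kcal/mol, and that on the chair path, -31.6 kcal/mol, are about the same.

What do the two transition states look like from the inside? Bond orders are Wiberg bond orders in the IAO basis, at B3LYP-D3(BJ)/def2-SVP. On where each one sits along its path, the transition state is early in both paths. At each saddle point the balance of C6-C5 and O2-C3 is the thing to read. At the chair transition state, C6-C5 is less advanced than O2-C3, and at the boat transition state, C6-C5 is less advanced than O2-C3. The two paths are about the same in the mean share of their change in bond order that the two forming and breaking bonds have made, the share of its change in bond order that C6-C5 has made and the share of its change in bond order that O2-C3 has made, all at the transition state. Synchronicity is the measure left to compare: the synchronicity at the boat transition state, 0.62, is smaller than that at the chair transition state, 0.69.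

Last comes a second pair of barriers: the barrier in electronic energy above the reactant at its lowest located minimum at B3LYP-D3(BJ)/def2-SVP in the gas phase on the boat path, 23.4 kcal/mol, is higher than that on the chair path, 21.5 kcal/mol.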